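In the reaction `CC(C)(C)[C@@H:9]1[CH:4]=[CH:8][CH2:5][C:6](=O)[O:2]1>>CC(C)(C)/[CH:9]=[CH:4]\[CH:8]=[CH2:5].O=[C:6]=[O:2]`, a tert-butyl group sits on C9, which also bears one hydrogen and O2, and a carbonyl oxygen sits on C6, next to O2 in the ester group.

The step drawn here, read from left to right, is a retro-hetero-Diels-Alder loss of carbon dioxide from a 3,6-dihydro-2-pyranone to a diene.

The reactant is a six-membered ring of five carbons and one oxygen. The ring runs from O2 through C9, C4, C8, C5 and C6 back to O2, with a double bond between C4 and C8 and a methylene group at C5, between that double bond and the ester carbon C6. C5-C6 breaks and C9-O2 breaks, and the ring opens into two molecules. One product is carbon dioxide, built from C6, O2 and the carbonyl oxygen, and O2-C6 rises to a double bond. The other is an open-chain diene on the four carbons C9, C4, C8 and C5, with the tert-butyl group at the C9 end and a methylene end at C5. In the diene, C4-C9 rises to a double bond, C5-C8 rises to a double bond and C8-C4 drops to a single bond. Across C4-C9, the tert-butyl group and C8 are drawn cis to each other. The stereocentre at C9 of the reactant is gone in the diene.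

The level is B3LYP-D3(BJ)/def2-SVP throughout, and the kind of energy is electronic; every barrier is taken from the reactant at its lowest located minimum; a solvent model enters by single points alone, on the geometries optimised in the gas phase. This step's barrier is 45.5 kcal/mol in a conductor-like polarizable continuum model of acetonitrile and 46.2 kcal/mol in the SMD (solvation model based on density) continuum model of acetonitrile, a shift of +0.7 kcal/mol with the change of model. Taking the 493 counted steps of the class together, the shift of the barrier has +0.7 kcal/mol as its median and +0.3 kcal/mol to +1.1 kcal/mol as the span of eight in ten; this step, itself counted, lies within that span. Should a further step of the class come up, the barrier in the SMD model of acetonitrile is estimated as the one in the conductor-like model of acetonitrile plus 0.7 kcal/mol, plus or minus 0.4 kcal/mol, the span's greatest distance from the median; no error of a continuum model is in that margin, only the spread of the shift; with 0.4 kcal/mol of margin on 0.7 kcal/mol, eight cases of ten share the sign of the shift, while its size runs from +0.3 kcal/mol to +1.1 kcal/mol. Put to this step, the rule gives 45.5 kcal/mol plus 0.7 kcal/mol, or 46.2 kcal/mol: to the tenth the barrier computed in the SMD model of acetonitrile; the barrier in the conductor-like model of acetonitrile, left as it is, lies 0.7 kcal/mol from the value computed in the SMD model of acetonitrile. On the same geometries the more reliable ωB97M-V/def2-TZVP puts this step's gas-phase barrier 7.1 kcal/mol higher than B3LYP-D3(BJ)/def2-SVP does.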